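In `CS[C:5](=[S:2])[O:3][C@@H:7]([CH2:8][N+](=O)[O-])C(F)(F)F`, C7 bears a trifluoromethyl group and the oxygen O3, and the neighbouring carbon C8 bears a nitro group and the hydrogen H8. O3 links C7 to C5, which also holds a methylthio group and the doubly bonded sulfur S2. The step as drawn is `CS[C:5](=[S:2])[O:3][C@H:7](C(F)(F)F)[CH2:8][N+](=O)[O-]>>CS[C:5]([SH:2])=[O:3].O=[N+]([O-])/[CH:8]=[CH:7]/C(F)(F)F`.

The step drawn here, read from left to right, is a Chugaev elimination.

In the drawing, H8-S2 forms, H8-C8 breaks and C7-O3 breaks. C8-C7 rises to a double bond, O3-C5 rises to a double bond, and C5-S2 drops to a single bond. At the transition state the reacting atoms form a ring of six atoms.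

The forecaster reasoned that the nitro group on C8 would make H8 more acidic than an ordinary alkyl hydrogen and would stabilise negative character on C8. The forecaster thought that conjugation of that group with the new double bond should pull the barrier below that of a plain alkyl relative. It reasoned that the trifluoromethyl group on C7 would resist positive character there and partly offset that help. The forecaster concluded that the barrier should be somewhat lower than is typical for the family. For the overall energy, the forecaster argued that the strong carbonyl and the conjugation with the nitro group should outweigh the loss of the carbon-oxygen bond. It expected the products to lie below the reactant.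

Here the level is ωB97M-V/def2-TZVP//B3LYP-D3(BJ)/def2-SVP in the gas phase, energies are told in electronic energy and a barrier is measured from the reactant at its lowest located minimum, save where something else is named. For the climb to the saddle point, the calculation finds a 41.9 kcal/mol barrier in electronic energy above the reactant at its lowest located minimum at ωB97M-V/def2-TZVP//B3LYP-D3(BJ)/def2-SVP in the gas phase. The blind forecast of 30.0 kcal/mol for the barrier in electronic energy above the reactant at its lowest located minimum at ωB97M-V/def2-TZVP//B3LYP-D3(BJ)/def2-SVP in the gas phase came out 11.9 kcal/mol too low.

With zero-point energy included, the step has a 36.5 kcal/mol barrier in electronic energy with zero-point energy above the reactant at its lowest located minimum at ωB97M-V/def2-TZVP//B3LYP-D3(BJ)/def2-SVP in the gas phase. Enthalpy comes next, with a 36.7 kcal/mol barrier in enthalpy above the reactant at its lowest located minimum at ωB97M-V/def2-TZVP//B3LYP-D3(BJ)/def2-SVP in the gas phase. The harmonic free energy brings a 35.9 kcal/mol barrier in free energy (harmonic, 1 atm) above the reactant at its lowest located minimum at ωB97M-V/def2-TZVP//B3LYP-D3(BJ)/def2-SVP in the gas phase.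

The treatment of low modes after Grimme places each vibration's entropy between that of a harmonic oscillator and that of a free rotor, closer to the rotor the softer the vibration, and it leaves zero-point energy and enthalpy harmonic. That treatment yields a 36.1 kcal/mol barrier in free energy (low modes after Grimme, 1 atm) above the reactant at its lowest located minimum at ωB97M-V/def2-TZVP//B3LYP-D3(BJ)/def2-SVP in the gas phase. The standard state is the remaining item, with a 35.9 kcal/mol barrier in free energy (harmonic, 1 M) above the reactant at its lowest located minimum at ωB97M-V/def2-TZVP//B3LYP-D3(BJ)/def2-SVP in the gas phase and a 36.1 kcal/mol barrier in free energy (low modes after Grimme, 1 M) above the reactant at its lowest located minimum at ωB97M-V/def2-TZVP//B3LYP-D3(BJ)/def2-SVP in the gas phase.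

The step ends with a 1.4 kcal/mol reaction energy in electronic energy between the minima at the two ends of the path at ωB97M-V/def2-TZVP//B3LYP-D3(BJ)/def2-SVP in the gas phase. The same path shows a 0.7 kcal/mol reaction energy in electronic energy between the minima at the two ends of the path at B3LYP-D3(BJ)/def2-SVP in the gas phase. The calculation also reports a 12.7 kcal/mol reaction energy in electronic energy between the separate, relaxed molecules of the two sides at ωB97M-V/def2-TZVP//B3LYP-D3(BJ)/def2-SVP in the gas phase. The blind forecast of -6.0 kcal/mol for the reaction energy in electronic energy between the separate, relaxed molecules of the two sides at ωB97M-V/def2-TZVP//B3LYP-D3(BJ)/def2-SVP in the gas phase came out 18.7 kcal/mol too low.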